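Which bonds have to be made and broken in `O=C[C:8]([CH:2]=[CH2:7])=[N+:9]=[N-:4]>>O=C[C:8]1=[CH:2][CH2:7][N:4]=[N:9]1`?

As drawn, from left to right, this step is a 1,5-electrocyclisation of a vinyldiazo compound to a 3H-pyrazole.

One bond has to be made, C7-N4, and no bond breaks.

What does the reactant carry at its reacting atoms? C8 bears three groups: the formyl group, the vinyl group through C2, and the diazo group through N9. N9 carries the formal positive charge and the terminal N4 the formal negative one. C7 is the methylene end of the vinyl group.

How do the other bonds change? C7-C2 drops to a single bond and C2-C8 rises to a double bond. The double bond from C8 to N9 is drawn single in the product.

What is new in the product? A five-membered ring of C8, C2, C7, N4 and N9 is new, and it bears no formal charge.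

The two barriers are taken from the reactant at its lowest located minimum; one level serves throughout, B3LYP-D3(BJ)/def2-SVP in the gas phase, for geometries and harmonic frequencies too; in this class one molecule passes through the saddle point.

Vibrations keep half a quantum each even at absolute zero: the zero-point energy; its change on the way to the saddle point goes into the barrier.

In electronic energy the barrier is 29.0 kcal/mol, with zero-point energy 28.1 kcal/mol: this step's correction comes to -0.9 kcal/mol.

Counted over 74 of the class's steps, the correction has a median of -1.0 kcal/mol; the middle four fifths reach from -1.2 kcal/mol to -0.8 kcal/mol; the step told here lies inside that range.

On a further step of the class take 1.0 kcal/mol off the electronic barrier and keep a margin of 0.2 kcal/mol: that held in at least four of five counted steps.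

What the median correction gives here, 28.0 kcal/mol, misses the computed 28.1 kcal/mol by 0.1 kcal/mol: inside the margin.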